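What can be read off the drawings before any energy is asked for? In `o1[cH:7][cH:8][cH:1][cH:4]1` the ring oxygen is bonded to C7 and C4, and each of the four ring carbons carries one hydrogen. In `CS(=O)(=O)[C:2](C)=[CH2:6]` C2 bears a methyl group and the methylsulfonyl group, while C6 is a plain methylene end. In the product `CS(=O)(=O)[C@:2]1(C)[C@H:4]2O[C@H:7]([CH:8]=[CH:1]2)[CH2:6]1` C7-C6 and C4-C2 are new bonds. The reacting atoms form a ring of six atoms at the endo transition state.

How high would a reader place the climb from this alone? The forecaster reasoned that the diene would give up a stabilisation of its own during the climb. It thought that the sulfonyl group would help the alkene, but that the methyl group on the same carbon should make the quaternary centre costly to build. For the reaction energy the forecaster argued that two pi bonds traded for two sigma bonds should still pay, though the lost ring stabilisation and the bicyclic frame would take away part of the return.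

A barrier means nothing until its terms are fixed: what follows is electronic energy at ωB97M-V/def2-TZVP on geometries from B3LYP-D3(BJ)/def2-SVP in the gas phase wherever nothing else is named, with each barrier counted from the separated molecules. On those terms the calculation finds a 17.2 kcal/mol barrier in electronic energy above the separated molecules at ωB97M-V/def2-TZVP//B3LYP-D3(BJ)/def2-SVP in the gas phase. Against that number, the blind forecast of 20.0 kcal/mol for the barrier in electronic energy above the separated molecules at ωB97M-V/def2-TZVP//B3LYP-D3(BJ)/def2-SVP in the gas phase was 2.8 kcal/mol too high. The two sides of the equation are linked by a reaction energy in electronic energy between the separate, relaxed molecules of the two sides at ωB97M-V/def2-TZVP//B3LYP-D3(BJ)/def2-SVP in the gas phase that comes to -14.1 kcal/mol. The blind forecast of -14.0 kcal/mol for the reaction energy in electronic energy between the separate, relaxed molecules of the two sides at ωB97M-V/def2-TZVP//B3LYP-D3(BJ)/def2-SVP in the gas phase was 0.1 kcal/mol too high, which counts as a hit.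

What happens to the same saddle point once the vibrations are counted? With the zero-point term, going from electronic energy to electronic energy with zero-point energy at B3LYP-D3(BJ)/def2-SVP in the gas phase raises the barrier, counted from the separated molecules, by 1.6 kcal/mol. The enthalpy of activation is the difference in heat content between the saddle point and its starting point, thermal energy of motion included. For this step, going from electronic energy to enthalpy at B3LYP-D3(BJ)/def2-SVP in the gas phase moves the barrier, counted from the separated molecules, by 0.7 kcal/mol, which counts as about the same. What does the free energy do? Here going from electronic energy to free energy (harmonic, 1 atm) at B3LYP-D3(BJ)/def2-SVP in the gas phase raises the barrier, counted from the separated molecules, by 15.0 kcal/mol, and the outcome is a 32.1 kcal/mol barrier in free energy (harmonic, 1 atm) above the separated molecules at ωB97M-V/def2-TZVP//B3LYP-D3(BJ)/def2-SVP in the gas phase. Does the handling of the low modes matter? That treatment yields a 32.2 kcal/mol barrier in free energy (low modes after Grimme, 1 atm) above the separated molecules at ωB97M-V/def2-TZVP//B3LYP-D3(BJ)/def2-SVP in the gas phase. Which standard state is meant remains to be asked, and the other choice brings a 30.2 kcal/mol barrier in free energy (harmonic, 1 M) above the separated molecules at ωB97M-V/def2-TZVP//B3LYP-D3(BJ)/def2-SVP in the gas phase.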